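The exam question asks how the substituted four-membered ring in this step comes apart, how high the barrier is, and where on the path the transition state lies.

The step as drawn is `CO[C@@H:5]1[C:1](=O)[CH:7]=[C:8]1C(C)=O>>CO/[CH:5]=[C:8](\C(C)=O)[CH:7]=[C:1]=O`. The reactant holds a four-membered carbon ring. C1 is the ring carbonyl carbon, and it is bonded to C5 and to C7. C5 is the saturated ring carbon; it carries a methoxy group and one hydrogen, and it is also bonded to C8. C7 bears one hydrogen and is joined to C8 by the ring double bond. C8 carries the acetyl group, so the acetyl carbonyl stands next to the ring double bond. The methoxy group therefore sits on one end of the bond that must break, and the acetyl group sits on the ring atom next to that end.

The step drawn here, read from left to right, is an electrocyclic ring opening of a cyclobutenone to a vinylketene.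

Comparing the two sides of the arrow, C1-C5 breaks, and no bond forms. C1-C7 rises to a double bond and C8-C5 rises to a double bond, while C7-C8 drops to a single bond. On the right, C1 is the central carbon of the ketene unit, bonded to C7 and to the oxygen, and C5 is a vinyl carbon that still carries the methoxy group. The acetyl group stays on C8. Read along the open chain on the right, the atoms run C5, C8, C7, C1.

From these structures one would expect the methoxy group on C5 to act as a donor on a twisting ring terminus, and that should lower the barrier relative to an unsubstituted ring. The forecaster reasoned that the acetyl group on C8 would make the opening somewhat more favourable. The forecaster inferred that these groups would trim the barrier from the value of the bare ring. The forecaster expected a central transition state, since the opening should be only mildly exothermic. The forecaster pictured a ring that simply unzips, and it expected a single concerted stage with no intermediate.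

What remains is to follow the path from the reactant end. Barriers are counted from the minimum at the reactant end of the path; unless something else is named they are given in electronic energy, in the gas phase, at B3LYP-D3(BJ)/def2-SVP. By bond order is meant the Wiberg bond order in the IAO basis.

The atoms to look at on the climb are C1 and C5, and 49% into the stretch of the path in which the bonds change, the electronic energy at B3LYP-D3(BJ)/def2-SVP in the gas phase stands at 18.3 kcal/mol above the minimum at the reactant end of the path; C1-C5 is 1.98 Å long (bond order 0.55).

Where does the transition state lie? The transition state comes at 57% of the stretch of the path in which the bonds change, and C1-C5 is half changed at 54% of that stretch. As to position, the blind forecast that the transition state would be central holds: judged by how far the bond changes have come, the transition state is central.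

How high is the saddle point? The calculation finds a barrier in electronic energy above the minimum at the reactant end of the path at B3LYP-D3(BJ)/def2-SVP in the gas phase that comes to 19.4 kcal/mol. Beside that stands a barrier in electronic energy above the minimum at the reactant end of the path at ωB97M-V/def2-TZVP//B3LYP-D3(BJ)/def2-SVP in the gas phase that comes to 23.4 kcal/mol. For the height, the blind forecast of 26.0 kcal/mol for the barrier in electronic energy above the minimum at the reactant end of the path at B3LYP-D3(BJ)/def2-SVP in the gas phase was 6.6 kcal/mol too high.

What shape does the path have as a whole? The blind forecast that the path would run in one stage holds: the path has a single stage.

On the other side of the saddle point the same two atoms are the ones to look at, and 97% into the stretch of the path in which the bonds change, the electronic energy at B3LYP-D3(BJ)/def2-SVP in the gas phase stands at 5.9 kcal/mol above the minimum at the reactant end of the path; C1-C5 is 2.44 Å long (bond order 0.09). At 97% of that stretch the path is not yet at its end: the energy there lies 16.1 kcal/mol above the minimum at the product end of the path. The calculation gives a -10.2 kcal/mol reaction energy in electronic energy between the minima at the two ends of the path at B3LYP-D3(BJ)/def2-SVP in the gas phase.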